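Let us start with what the drawing of `[H]/N=[CH:3]/[C:2](N)(N)[CH:8]=O` tells us. C2 is a quaternary carbon: it carries two amino groups, the formyl carbon C8 and the imine carbon C3. C3 is doubly bonded to a nitrogen that holds one hydrogen, and it bears H3. C8 has its own hydrogen and a carbonyl oxygen.

Now we look across the arrow to `N=[C:3]=[C:2](N)N` and `O=[CH2:8]`. The formyl group has left as formaldehyde and has taken H3 with it. So C2-C8 breaks, C3-H3 breaks, and C8-H3 forms. In what remains, C2-C3 rises to a double bond, and C3 is then doubly bonded on both sides, to its nitrogen and to C2, which keeps both amino groups.

We trace the reacting atoms: C2, C3, H3, C8. At the saddle point they form a ring of four atoms, with H3 passing from C3 to C8 across C2.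

How high does a hydrogen shift through such a ring stand above the reactant? And how far does the number depend on the level that we ask? Before any energy goes on the board we fix our convention: barriers are counted from the minimum at the reactant end of the path; unless something else is named they are given in electronic energy, in the gas phase, at B3LYP-D3(BJ)/def2-SVP.

For the saddle point at the geometry's own level we write down a barrier of 76.5 kcal/mol in electronic energy above the minimum at the reactant end of the path at B3LYP-D3(BJ)/def2-SVP in the gas phase. The fragmentation itself has a reaction energy in electronic energy between the minima at the two ends of the path at B3LYP-D3(BJ)/def2-SVP in the gas phase that comes to 36.1 kcal/mol.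

Now the other levels, name by name. What does the same method give once the dispersion term is left off? Here, set against B3LYP-D3(BJ)/def2-SVP, B3LYP/def2-SVP//B3LYP-D3(BJ)/def2-SVP moves the barrier, counted from the minimum at the reactant end of the path, by 0.5 kcal/mol, which counts as about the same, both in electronic energy in the gas phase.

Next we change both method and basis set. On this point, set against B3LYP-D3(BJ)/def2-SVP, M06-2X/def2-TZVP//B3LYP-D3(BJ)/def2-SVP raises the barrier, counted from the minimum at the reactant end of the path, by 5.6 kcal/mol, both in electronic energy in the gas phase. For the last level on our board, set against B3LYP-D3(BJ)/def2-SVP, ωB97M-V/def2-TZVP//B3LYP-D3(BJ)/def2-SVP raises the barrier, counted from the minimum at the reactant end of the path, by 5.4 kcal/mol, both in electronic energy in the gas phase.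

We write the four values in one line under the drawing: with the saddle point and the minima on both sides kept as optimised at B3LYP-D3(BJ)/def2-SVP, the barrier in electronic energy above the minimum at the reactant end of the path in the gas phase comes to 76.5 kcal/mol at B3LYP-D3(BJ)/def2-SVP, 75.9 kcal/mol at B3LYP/def2-SVP, 82.0 kcal/mol at M06-2X/def2-TZVP and 81.8 kcal/mol at ωB97M-V/def2-TZVP.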